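A forecaster of this step had the drawn structures, the list of bonds that change, the level and the medium, and it had no number of the calculation. The reaction as drawn is `C[C:4](C)=[CH2:6].N[CH:8]1C[CH:9]1[CH3:7]>>C[C:4](C)([CH3:6])[CH:8](N)C[CH:9]=[CH2:7]`. Partner A is `[CH3:7][CH:9]1C[CH:8]1N`, which bears H7, C7, C8 and C9, and partner B is `[CH2:6]=[C:4](C)C`, which bears C4 and C6.

Partner A is a three-membered ring. C8 bears the amino group, C9 bears the methyl carbon C7, and a ring methylene closes the ring between them. H7 sits on C7. Partner B is an alkene in which C4 carries two methyl groups and a double bond to the methylene end C6. C6-H7 and C4-C8 form, while C7-H7 and C8-C9 break, so two bonds form and two break and H7 moves from C7 to C6. C9-C7 rises to a double bond, and C4-C6 drops to a single bond. The three-membered ring opens. In the product C4 carries three methyl groups, counting C6, and C8 keeps its amino group and reaches the new terminal double bond through the former ring methylene. At the transition state H7, C7, C9, C8, C4 and C6 make up a ring of six atoms.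

From these structures one would expect the amino group to help. The forecaster reasoned that a lengthening C8-C9 bond would leave cationic character on C8 and that the nitrogen lone pair would stabilize it. Opening the three-membered ring should also lower the cost of breaking C8-C9. Against this the forecaster argued that partner B would bring no accepting group. C4 should pay for becoming a quaternary carbon next to the substituted C8. The hydrogen would have to leave an unactivated methyl group, and partner B would have to give up its pi bond. The forecaster concluded that these costs would push the barrier up.

For the migrating hydrogen it expected a roughly symmetric transfer between two carbons of similar type. The forecaster expected the forming C6-H7 bond to be the longer of the two. The forecaster reasoned that bond formation at C4 would lag and that the transition state would not yet be far along. The forecaster judged that partial breaking of C8-C9 and partial formation of C4-C8 would place the transition state centrally on the path.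

The optimised saddle point has a single imaginary frequency of 1155i cm-1. C6-H7 makes up 48% of the stretching of the four forming and breaking bonds in the imaginary mode, and C7-H7 makes up 51% of the stretching of the four forming and breaking bonds in the imaginary mode. On the side of the receiving carbon, the calculation finds a C6-H7 distance of 1.32 Å at the transition state. The forecast of 1.45 Å for C6-H7 came out 0.13 Å too long. For the bond that H7 leaves, the path starts from a C7-H7 distance of 1.10 Å at the reactant end of the path, and the saddle point has a C7-H7 distance of 1.49 Å at the transition state. The forecast of 1.35 Å for C7-H7 came out 0.14 Å too short.

For the ring bond that breaks, the saddle point has a C8-C9 distance of 2.07 Å, set against a C8-C9 distance of 1.52 Å at the reactant end of the path. For the new bond between the partners, the structure has a C4-C8 distance of 2.64 Å at the transition state, set against a C4-C8 distance of 1.57 Å at the product end of the path.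

As a measure of progress, charges are IAO charges and bond orders are Wiberg bond orders in the IAO basis, at B3LYP-D3(BJ)/def2-SVP. The two forming bonds have a C6-H7 bond order of 0.54 at the transition state and a C4-C8 bond order of 0.28. The two breaking bonds have a C7-H7 bond order of 0.38 and a C8-C9 bond order of 0.39. The remaining two bonds of the ring of six have a C9-C7 bond order of 1.40 and a C4-C6 bond order of 1.34. C6-H7 has made 56% of its change in bond order, and C4-C8 has made 29% of its change in bond order. C7-H7 has made 60% of its change in bond order, and C8-C9 has made 59% of its change in bond order. On average the four forming and breaking bonds stand at 51% of their change in bond order, with a synchronicity of 0.86 at the transition state. The blind forecast that the transition state would be central holds: the saddle point is central. Along the path the bonds change in one stage, and C6-H7, C7-H7 and C8-C9 are about equally far along at the transition state. At the transition state, C6-H7 is further along than C4-C8.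

For the energies, barriers are counted from the complex of the two partners; unless something else is named they are given in electronic energy, in the gas phase, at ωB97M-V/def2-TZVP//B3LYP-D3(BJ)/def2-SVP. Split by partner, the 64.0 kcal/mol of electronic energy to distort partner A, the 17.4 kcal/mol of electronic energy to distort partner B and the electronic interaction energy of -23.1 kcal/mol between them add up to the barrier of 58.3 kcal/mol in electronic energy above the separated molecules at B3LYP-D3(BJ)/def2-SVP in the gas phase. Of the two partners, the electronic distortion energy of partner A at B3LYP-D3(BJ)/def2-SVP in the gas phase, 64.0 kcal/mol, is larger than that of partner B, 17.4 kcal/mol. The two ends of the path differ by a reaction energy in electronic energy between the minima at the two ends of the path at ωB97M-V/def2-TZVP//B3LYP-D3(BJ)/def2-SVP in the gas phase that comes to -22.3 kcal/mol. The computed step has a 73.9 kcal/mol barrier in electronic energy above the complex of the two partners at ωB97M-V/def2-TZVP//B3LYP-D3(BJ)/def2-SVP in the gas phase. The blind forecast of 45.0 kcal/mol for the barrier in electronic energy above the complex of the two partners at ωB97M-V/def2-TZVP//B3LYP-D3(BJ)/def2-SVP in the gas phase came out 28.9 kcal/mol too low.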